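The forecaster reasoned from `COC(=O)C[N+:2](=[CH2:6])[O-:4].COC(=O)C[C:3]#[CH:1]>>COC(=O)C[N:2]1[CH2:6][C:3](CC(=O)OC)=[CH:1][O:4]1` that the ester on the alkyne would be cut off from the triple bond by a methylene group and could not conjugate with it. As drawn, from left to right, this step is a 1,3-dipolar cycloaddition of a nitrone to an alkyne. Partner A is `[CH2:6]=[N+:2]([O-:4])CC(=O)OC`, which bears N2, O4 and C6, and partner B is `[CH:1]#[C:3]CC(=O)OC`, which bears C1 and C3.

What can be read straight off the drawing? C3 carries the methylene group with its ester, and C1 carries hydrogen. The product is a five-membered ring of N2, C6, C3, C1 and O4, with C6-C3 and O4-C1 as its two new bonds. C6-N2 drops to a single bond, and C3-C1 drops from a triple to a double bond.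

How high would the climb be? The forecaster reasoned that the missing activation would make the barrier higher than for an activated alkyne. It assumed that the stiff linear alkyne would have to bend, and that this would add to the barrier. The forecaster judged that attack at the internal carbon C3 would add to it as well. Where would the saddle point lie? The forecaster reasoned that a strongly exothermic ring closure would leave both forming bonds long, and it concluded that the transition state would be early. Which forming bond would be the shorter one there? The forecaster mistook C6 for the nucleophilic end, which in a nitrone is the oxygen, and therefore thought that C6 would bond more readily than the electronegative O4, so C6-C3 should be the shorter.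

All of this needs testing, and the geometry comes first. The optimised saddle point has C6-C3 at 2.23 Å at the transition state. The forecast of 2.15 Å for C6-C3 turned out 0.08 Å too short, which counts as a hit. The second forming bond appears as O4-C1 at 2.13 Å. The forecast of 2.30 Å for O4-C1 turned out 0.17 Å too long. The guess that C6-C3 would be the shorter forming bond did not hold: O4-C1 is the shorter. For scale, the finished ring has C6-C3 at 1.52 Å at the product end of the path and O4-C1 at 1.37 Å.

A length alone leaves open how much bonding exists, and bond orders can answer that. Here, the bond orders are of Wiberg's kind, in the IAO basis and the charges are IAO charges, at B3LYP-D3(BJ)/def2-SVP. The calculation finds C6-C3 with a bond order of 0.32 at the transition state and O4-C1 with a bond order of 0.31. The three bonds already present in the partners stand as C6-N2 with a bond order of 1.40, C3-C1 with a bond order of 2.51 and N2-O4 with a bond order of 1.23. How far has each new bond come? C6-C3 has covered 32% of the way to its product bond order, and O4-C1 has covered 29% of the way to its product bond order. The two forming bonds have made 30% of their change in bond order on average. At the transition state, C6-C3 and O4-C1 are about equally far along, with a synchronicity of 0.94 at the transition state. The path runs in one stage. The blind forecast that the transition state would be early holds: the transition state is early.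

Energies need a convention before they mean anything: unless the sentence names something else, read every energy as electronic energy at ωB97X-D/def2-TZVP on geometries from B3LYP-D3(BJ)/def2-SVP in the gas phase and every barrier as measured from the separated molecules. What does it cost to bend each partner? Partner A needs 13.6 kcal/mol of electronic energy to distort partner A into its transition-state shape at B3LYP-D3(BJ)/def2-SVP in the gas phase. Partner B needs 9.8 kcal/mol of electronic energy to distort partner B into its transition-state shape at B3LYP-D3(BJ)/def2-SVP in the gas phase. Against these costs stands an electronic interaction energy of -20.5 kcal/mol between the two distorted partners at the transition state at B3LYP-D3(BJ)/def2-SVP in the gas phase. What separates the two ends of the step? The calculation reports a reaction energy that comes to -52.7 kcal/mol between the separate, relaxed molecules of the two sides, in electronic energy at ωB97X-D/def2-TZVP//B3LYP-D3(BJ)/def2-SVP in the gas phase. That leaves the height of the climb. The geometry level alone yields a 2.8 kcal/mol barrier above the separated molecules, in electronic energy at B3LYP-D3(BJ)/def2-SVP in the gas phase. The triple-zeta single points yield a 12.1 kcal/mol barrier above the separated molecules, in electronic energy at ωB97X-D/def2-TZVP//B3LYP-D3(BJ)/def2-SVP in the gas phase. The blind forecast of 17.5 kcal/mol for the barrier in electronic energy above the separated molecules at ωB97X-D/def2-TZVP//B3LYP-D3(BJ)/def2-SVP in the gas phase turned out 5.4 kcal/mol too high.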